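`N[C:6](=O)[N@H+:4](N)[O-:7]`

Look first at the ring of three atoms in which the bonds change at the saddle point: N4, C6 and O7. You read the reaction as drawn from left to right: `N[C:6](=O)[N@H+:4](N)[O-:7]>>N[C:6](=O)[O:7][NH:4]N`. A carbon-oxygen bond forms and a carbon-nitrogen bond breaks: this pattern the step shares with the other members of its class, steps that start from one molecule, all from a public data set, all recomputed at one level. The class takes in which changing bonds share an atom and leaves out all else in a structure; in size the members go up to 10 non-hydrogen atoms. What do you have on the left? One small molecule, neutral overall, with two formal charges on neighbouring atoms: N4 bears the positive charge and O7 the negative one. Around N4 you count four different substituents: a hydrogen, an amino group, O7 and C6. The drawing fixes their arrangement, so N4 is a stereocentre. O7 has N4 as its one neighbour. And C6? It is a carbonyl carbon, with a doubly bonded oxygen, a second amino group and a bond to N4. Which bonds change? C6-O7 forms, which gives the charged oxygen a bond to the carbonyl carbon. N4-C6 breaks, which parts that carbon from the charged nitrogen. What is new on the right? O7 now links C6 to N4 and carries no charge. C6 bears O7 in place of N4. N4 is neutral, and its three substituents are the hydrogen, the amino group and O7. In this class one molecule passes through the saddle point; its barriers here are measured from the minimum at the reactant end of the path, at B3LYP-D3(BJ)/def2-SVP, on that level's own geometries and harmonic frequencies, the gas ideal at 1 atm, 298.15 K. The Gibbs free energy of activation is the electronic barrier plus the changes in zero-point energy and thermal enthalpy, plus the entropy term, which is minus the temperature times the change in entropy. This step's barrier is 18.1 kcal/mol in electronic energy and 17.8 kcal/mol in free energy: a correction of -0.3 kcal/mol. Counted over 137 of the class's steps, the correction has a median of -2.3 kcal/mol; the middle four fifths reach from -3.4 kcal/mol to -0.6 kcal/mol; the step told here lies over that range. To estimate a further step of this class, take 2.3 kcal/mol off its electronic barrier and expect to be within 1.7 kcal/mol, as for at least four in five counted steps. Here: 15.8 kcal/mol with the median correction, 17.8 kcal/mol by the calculation: 2.0 kcal/mol apart, outside the margin.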